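The first partner, `O=[N+]([O-])c1cccc([C:3]#[N+:7][O-:2])c1`, carries a linear unit of three atoms, C3, N7 and O2, attached through C3 to a benzene ring that bears a nitro group in the meta position. As drawn, N7 holds a formal positive charge and O2 a formal negative one. The second partner, `CC/[CH:8]=[CH:1]/C=O`, is an alkene with the trans arrangement at its double bond: C8 bears an ethyl group, and C1 bears the aldehyde group. In the product, `CC[C@H:8]1[O:2][N:7]=[C:3](c2cccc([N+](=O)[O-])c2)[C@@H:1]1C=O`, these atoms are joined in a heterocycle of five members, in which the aryl group remains on C3, the aldehyde group on C1 and the ethyl group on C8.

The bookkeeping of the bonds can be read from the drawings. C3-C1 forms and O2-C8 forms. The triple bond C3-N7 drops to a double bond, and the double bond C1-C8 drops to a single bond. The regiochemistry is fixed by the labels: the carbon end of the three-atom unit meets the alkene carbon next to the aldehyde group, and the oxygen end meets the carbon that bears the ethyl group. The reacting atoms form a ring of five atoms at the transition state, and in the calculated geometry the carbonyl group of the aldehyde lies s-trans to the reacting double bond C1-C8.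

Several matters remain open after this reading. Does the path pass through one stage or through several? Where on it does the transition state lie? How high is the barrier? How far has each of the two new bonds come at given positions on the path?

Two conventions are needed for what follows. On the energies, the level is B3LYP-D3(BJ)/def2-SVP in the gas phase and the energies are given in electronic energy, unless something else is named; a barrier is counted from the complex of the two partners. On the bonds, bond orders are Wiberg bond orders in the IAO basis.

As to the overall form, the path has a single stage. The path can now be walked from the reactant end, with attention on the two contacts that become bonds, carbon to carbon and oxygen to carbon. At the beginning, 1% into the stretch of the path in which the bonds change, the electronic energy at B3LYP-D3(BJ)/def2-SVP in the gas phase stands at 8.3 kcal/mol above the complex of the two partners; C3-C1 is 2.64 Å long (bond order 0.04), O2-C8 is 2.57 Å long (0.06).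

The next thing to locate is the highest point. In the calculation, the transition state comes at 38% of the stretch of the path in which the bonds change, and judged by how far the bond changes have come, the transition state is early. The geometry there deserves a look at the same two contacts: 38% into the stretch of the path in which the bonds change, the electronic energy at B3LYP-D3(BJ)/def2-SVP in the gas phase stands at 15.0 kcal/mol above the complex of the two partners; C3-C1 is 2.24 Å long (bond order 0.28), O2-C8 is 2.24 Å long (0.25). The climb itself comes out as a barrier of 15.0 kcal/mol in electronic energy above the complex of the two partners at B3LYP-D3(BJ)/def2-SVP in the gas phase. A single-point energy on the same geometries yields a barrier of 17.2 kcal/mol in electronic energy above the complex of the two partners at ωB97M-V/def2-TZVP//B3LYP-D3(BJ)/def2-SVP in the gas phase.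

Beyond the saddle point the question is where each new bond reaches the midpoint of its change. For the carbon-carbon bond, C3-C1 is half changed at 52% of the stretch of the path in which the bonds change. For the oxygen-carbon bond, O2-C8 is half changed at 57% of that stretch.

What remains is to inspect the ring on the product side of these midpoints, again through the two new bonds and the energy. There, 75% into the stretch of the path in which the bonds change, the electronic energy at B3LYP-D3(BJ)/def2-SVP in the gas phase stands at 2.6 kcal/mol below the complex of the two partners; C3-C1 is 1.81 Å long (bond order 0.77), O2-C8 is 1.87 Å long (0.64).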